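The open chain `C=[C:8]=[CH:1]/[N:4]=[C:9](\C)N` can be read from one end to the other. C8 is the middle carbon of an allene: on one side it is doubly bonded to an unlabelled methylene end, on the other to C1. C1 bears one hydrogen and is singly bonded to N4. N4 is doubly bonded to C9, and C9 bears a methyl group and an amino group.

What has to happen to reach `C=[C:8]1[CH:1]=[N:4][C:9]1(C)N`? C9-C8 forms, and this closes a ring of four atoms, C8, C1, N4 and C9. In the drawn structures C1-C8 drops to a single bond, C1-N4 rises to a double bond, and C9-N4 drops to a single bond. The methylene end stays doubly bonded to C8, now outside the ring, and C9 keeps its methyl and amino groups as a saturated ring carbon.

What would one expect from these structures alone? The forecaster pictured a thermal ring closure of the four-atom chain in a single motion, and it reasoned that no intermediate would break the path into parts. The forecaster thought that the amino group on C9 would count slightly against closure, since its lone pair should have no double bond beside it in the product. The forecaster argued that the allene end should help somewhat. The forecaster judged that closing an open chain to a four-membered ring should be costly and that the product should lie above the reactant. It reasoned that the transition state would therefore be shifted toward the product side.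

Two conventions come in here. For the energies, what follows is electronic energy at B3LYP-D3(BJ)/def2-SVP in the gas phase wherever nothing else is named, with each barrier counted from the minimum at the reactant end of the path. For the bonds, by bond order is meant the Wiberg bond order in the IAO basis.

Where do C9 and C8 stand on the reactant side of the path? The calculation gives that at 23% of the stretch of the path in which the bonds change the electronic energy at B3LYP-D3(BJ)/def2-SVP in the gas phase is 30.5 kcal/mol above the minimum at the reactant end of the path, with C9-C8 at 2.27 Å (bond order 0.23).

Where does the top of the path lie? According to the calculation, the transition state lies at 39% of the stretch of the path in which the bonds change. On its position: the blind forecast that the transition state would be late does not hold: judged by how far the bond changes have come, the transition state is central.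

How high is the top? The calculation gives a 32.9 kcal/mol barrier in electronic energy above the minimum at the reactant end of the path at B3LYP-D3(BJ)/def2-SVP in the gas phase. On the same geometries it gives a 32.9 kcal/mol barrier in electronic energy above the minimum at the reactant end of the path at ωB97M-V/def2-TZVP//B3LYP-D3(BJ)/def2-SVP in the gas phase. On the height: the blind forecast of 34.0 kcal/mol for the barrier in electronic energy above the minimum at the reactant end of the path at B3LYP-D3(BJ)/def2-SVP in the gas phase came out 1.1 kcal/mol too high, which counts as a hit.

What does the new bond look like on the product side of the top? There, at 76% of the stretch of the path in which the bonds change the electronic energy at B3LYP-D3(BJ)/def2-SVP in the gas phase is 22.0 kcal/mol above the minimum at the reactant end of the path, with C9-C8 at 1.82 Å (bond order 0.77).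

Does anything interrupt the path between its two ends? On its shape: the blind forecast that the path would run in one stage holds: the path has a single stage.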